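`O=[N+]([O-])/[CH:3]=[CH:9]/[CH:6]=[CH2:7].O=C(C(F)(F)F)[CH:4]=[CH2:2]`

One position varies in this series: the group on C3. Six groups are tried there: nitro, cyano, bromo, chloro, fluoro and methyl. I take the nitro member as my working drawing, `O=[N+]([O-])/[CH:3]=[CH:9]/[CH:6]=[CH2:7].O=C(C(F)(F)F)[CH:4]=[CH2:2]>>O=C(C(F)(F)F)[C@H:4]1[CH2:7][CH:6]=[CH:9][C@@H:3]([N+](=O)[O-])[CH2:2]1`. The four-carbon chain of `[CH2:7]=[CH:6]/[CH:9]=[CH:3]/[N+](=O)[O-]` runs C3, C9, C6, C7. The other reactant, `[CH2:2]=[CH:4]C(=O)C(F)(F)F`, offers C4 and C2. C4 bears a carbonyl carbon, and that carbon bears a trifluoromethyl group. This reactant stays the same in all six members.

Now the bonds, which every member shares. Two bonds form: C7-C4 and C3-C2. No bond breaks. C6-C9 rises to a double bond. C7-C6 drops to a single bond. C9-C3 drops to a single bond. C4-C2 drops to a single bond. At the transition state the reacting atoms form a ring of six atoms: C3, C9, C6, C7, C4 and C2. I write that down for all six.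

The drawn product is a six-membered ring with its one double bond between C6 and C9. C2 stands between C3 and C4 in that ring. The varied group keeps its place on C3, and the trifluoromethyl carbonyl unit keeps its place on C4.

Where does the variation sit? Directly on a reacting atom. C3 is one end of the diene, and it takes one of the two new bonds. The other end, C7, carries hydrogens and no group in every member.

I sort the members by the atom that joins the group to C3. Carbon comes in two of them. The cyano member, `C=C/C=C/C#N`, has a carbon triple-bonded to nitrogen. The methyl member, `C=C/C=C/C`, has a carbon with three hydrogens. Nitrogen comes in one: the nitro member, with a formal plus charge on that nitrogen and a formal minus charge on one oxygen. A halogen atom comes in three: the bromo member, `C=C/C=C/Br`, the chloro member, `C=C/C=C/Cl`, and the fluoro member, `C=C/C=C/F`. That gives me three groups of members as drawn.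

Three questions are open. How high is the barrier for each group? Which of the two new bonds has come further at the transition state? Which other quantity changes from member to member along with the barrier?

I need an energy scale now. Unless something else is named, an energy here is an electronic energy at ωB97M-V/def2-TZVP on geometries from B3LYP-D3(BJ)/def2-SVP in the gas phase, and a barrier is counted from the separated molecules.

I go through the members in pairs, with nitro and cyano at the start. The barrier in electronic energy above the separated molecules at ωB97M-V/def2-TZVP//B3LYP-D3(BJ)/def2-SVP in the gas phase for the nitro member, 13.6 kcal/mol, is lower than that for the cyano member, 14.9 kcal/mol. Bromo and chloro are my next pair. The barrier in electronic energy above the separated molecules at ωB97M-V/def2-TZVP//B3LYP-D3(BJ)/def2-SVP in the gas phase for the bromo member, 13.7 kcal/mol, and that for the chloro member, 13.8 kcal/mol, are about the same. Fluoro and methyl make the remaining pair. The barrier in electronic energy above the separated molecules at ωB97M-V/def2-TZVP//B3LYP-D3(BJ)/def2-SVP in the gas phase for the fluoro member, 13.1 kcal/mol, and that for the methyl member, 12.5 kcal/mol, are about the same. Across all six, the calculation gives a range of 2.4 kcal/mol between the lowest and the highest value of the barrier in electronic energy above the separated molecules at ωB97M-V/def2-TZVP//B3LYP-D3(BJ)/def2-SVP in the gas phase in the series.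

That settles the heights, and I turn to the geometry. By bond order is meant the Wiberg bond order in the IAO basis, by charge the IAO charge, at B3LYP-D3(BJ)/def2-SVP. Where on the path does the saddle point sit? The transition state is early in all six members.

Which new bond has come further? I start with the two members that have carbon on C3. At the transition state of the cyano member, C7-C4 is less advanced than C3-C2. Its optimised structure has 2.42 Å for C7-C4 and 2.10 Å for C3-C2 at the transition state of the cyano member. Now the methyl member. At the transition state of the methyl member, C7-C4 is less advanced than C3-C2. Its structure has 2.56 Å for C7-C4 and 2.04 Å for C3-C2 at the transition state of the methyl member. The nitro member is next, with nitrogen on C3. At the transition state of the nitro member, C7-C4 is less advanced than C3-C2. Then I take the three members with a halogen atom on C3: at the transition state of the fluoro member, C3-C2 is further along than C7-C4; C3-C2 is further along than C7-C4 at the transition state of the chloro member; at the transition state of the bromo member, C3-C2 is further along than C7-C4.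

I stay with one distance now, the bond at the end of the diene that carries no group. How long is C7-C4 across the series? In rising order of the length of C7-C4 at the transition state: the cyano member, 2.42 Å; the bromo member, 2.51 Å, and the chloro member, 2.51 Å, and the nitro member, 2.52 Å, about the same; the fluoro member, 2.56 Å, and the methyl member, 2.56 Å, about the same.

Does the length of C7-C4 at the transition state go along with the barrier?

Among the six members, in every pair that differs in both, the lower barrier in electronic energy above the separated molecules at ωB97M-V/def2-TZVP//B3LYP-D3(BJ)/def2-SVP in the gas phase goes with the longer C7-C4 distance at the transition state.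

Now the charges. I read them at the atom that carries the varied group. In rising order of the charge on C3 at the transition state: the bromo member, -0.17 e, and the cyano member, -0.15 e, about the same; the chloro member, -0.11 e; the methyl member, -0.08 e, and the nitro member, -0.07 e, about the same; the fluoro member, 0.19 e.

Does the charge on C3 at the transition state go along with the barrier?

Among the six members, in every pair that differs in both, the lower barrier in electronic energy above the separated molecules at ωB97M-V/def2-TZVP//B3LYP-D3(BJ)/def2-SVP in the gas phase goes with the more positive charge on C3 at the transition state; in two further pairs the barrier differs though that charge does not.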